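`C[C:4]1(C)[C:2](=O)[O:8][C@@H:1]1C=O`

Begin with what the drawing fixes, and ask what it leaves open. C4 carries two methyl groups and stands in the ring next to C2, the carbonyl carbon of the lactone. C1 carries a formyl group and one hydrogen, and it is bonded to C4 on one side and to the ring oxygen O8 on the other. The reactant holds a four-membered ring. The step as drawn is `C[C:4]1(C)[C:2](=O)[O:8][C@@H:1]1C=O>>C[C:4](C)=[CH:1]C=O.O=[C:2]=[O:8]`.

The step drawn here, read from left to right, is a loss of carbon dioxide from a beta-lactone ([2+2] cycloreversion to an alkene).

What can be settled by reading alone? Nothing comes in from outside: one molecule goes to two. Two bonds break, C4-C2 and C1-O8. C4-C1 rises to a double bond, which leaves the two methyl groups at one end of an alkene and the formyl group at the other. O8-C2 rises to a double bond in the departing carbon dioxide. The methyl groups and the formyl group have no bond of their own among those that change.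

That much is bookkeeping. Which of the two breaking bonds moves first? How far have the bonds come at the top of the path? Does the path pause anywhere? And what does the climb cost?

The forecaster reasoned from the structures. The forecaster thought that the carbon-oxygen ring bond was the weaker and the more polar of the two. It reasoned that this bond carried the charge reorganization, and it expected C1-O8 to lengthen first. C4-C2 would then follow as the carbon dioxide unit straightened. The transition state should sit roughly midway. The forecaster pictured a single stage with no plateau on the descent. The forecaster argued that the ring bonds had to break with no stabilized intermediate to help. It expected the two methyl groups on C4 to lower the barrier by pushing electron density into the forming alkene. The formyl group on C1 was thought to work against positive character there. The forecaster guessed a value for the barrier from these arguments.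

Arguments are not yet measurements of anything, so each of the four questions needs its own number. Two conventions come before any of them. Unless something else is named, an energy here is an electronic energy at B3LYP-D3(BJ)/def2-SVP in the gas phase, and a barrier is counted from the minimum at the reactant end of the path. Bond orders are Wiberg bond orders in the IAO basis.

Lengths and bond orders both have to be read, and at more than one place. Where do the two ring bonds stand partway up the profile? 25% into the stretch of the path in which the bonds change, the electronic energy at B3LYP-D3(BJ)/def2-SVP in the gas phase stands at 26.8 kcal/mol above the minimum at the reactant end of the path; C4-C2 is 1.57 Å long (bond order 0.85), C1-O8 is 1.88 Å long (0.66).

Now the top. Where along the stretch does the energy peak? The transition state comes at 56% of the stretch of the path in which the bonds change. The blind forecast that the transition state would be central holds: judged by how far the bond changes have come, the transition state is central.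

How much does that top cost? The climb comes out as a barrier of 40.5 kcal/mol in electronic energy above the minimum at the reactant end of the path at B3LYP-D3(BJ)/def2-SVP in the gas phase. Beside it stands a barrier of 47.2 kcal/mol in electronic energy above the minimum at the reactant end of the path at ωB97M-V/def2-TZVP//B3LYP-D3(BJ)/def2-SVP in the gas phase. For the height itself, the blind forecast of 38.0 kcal/mol for the barrier in electronic energy above the minimum at the reactant end of the path at B3LYP-D3(BJ)/def2-SVP in the gas phase lies 2.5 kcal/mol under the calculated value.

A summit tells where the top lies, and the sequence remains an open matter. Do the two ring bonds change together or one after the other? Each bond can be timed on its own. C1-O8 is half changed at 42% of the stretch of the path in which the bonds change, and C4-C2 is half changed at 60% of that stretch. A second check comes from the saddle point itself: at the transition state, C4-C2 is less advanced than C1-O8. As to the sequence, the blind forecast that C1-O8 would change before C4-C2 along the path holds: along the path C1-O8 changes before C4-C2.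

One more look is needed beyond the summit. What is left of the two ring bonds there, and how much energy is still to come? 77% into the stretch of the path in which the bonds change, the electronic energy at B3LYP-D3(BJ)/def2-SVP in the gas phase stands at 29.2 kcal/mol above the minimum at the reactant end of the path; C4-C2 is 2.00 Å long (bond order 0.22), C1-O8 is 2.22 Å long (0.04). At 77% of that stretch the path is not yet at its end: the energy there lies 51.2 kcal/mol above the minimum at the product end of the path. The calculation finds a -22.0 kcal/mol reaction energy in electronic energy between the minima at the two ends of the path at B3LYP-D3(BJ)/def2-SVP in the gas phase. The blind forecast that the path would run in one stage holds: the path has a single stage.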